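`[Au+:1]<-1(<-[C:5](#[C:4]1C)c1c([NH2:3])c(SCc2cc(Br)cc(c2)Br)ccc1)<-[C:2]1N(c2c(cccc2C(C)C)C(C)C)C=CN1c1c(C(C)C)cccc1C(C)C`

The aniline ring keeps its sulfur and the bromine-bearing benzyl group on both sides of the step. The bond Au1-C2 stays too. I lay the step out here: `[Au+:1]<-1(<-[C:5](#[C:4]1C)c1c([NH2:3])c(SCc2cc(Br)cc(c2)Br)ccc1)<-[C:2]1N(c2c(cccc2C(C)C)C(C)C)C=CN1c1c(C(C)C)cccc1C(C)C>>[Au:1](<-[C:2]1N(C=CN1c1c(C(C)C)cccc1C(C)C)c1c(cccc1C(C)C)C(C)C)[C:5]1c2c([NH2+:3][C:4]=1C)c(SCc1cc(Br)cc(c1)Br)ccc2`

Behind both geometries and energies stands a neural network potential, OrbMol v2. An arrow marks a ligand atom that lends electrons to the metal, and neighbouring carbons with arrows are held side-on as one unit. At the start Au1 bears a bis(diisopropylphenyl) imidazolylidene carbene. The other ligand is the alkyne C5-C4, with a methyl group on C4 and the aniline ring on C5. N3 sits on the ring carbon next to the one carrying C5. By the drawing, C4-N3 forms while Au1-C4 breaks. That closes a five-membered ring through N3, C4 and C5. What happens here is the attack of an ortho heteroatom on an aryl alkyne bound to gold. The complex carries one positive charge overall, and the counterion was left out.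

The forecaster had the drawing, the kind of step, the method and a note on the starting form, and no number. The forecaster began with the cationic gold gripping the alkyne side-on, but mistook that nearly symmetric grip for one already slipped toward C5, where it ends as a vinyl sigma bond. On that premise C4, with its methyl, seemed the electrophilic end, and the forecaster took attack there as electronically sensible. The forecaster judged N3 a weak nucleophile, its lone pair partly spread into the ring, and reasoned that the endo closure of the five-membered ring demanded a sharp bend of the alkyne, which pointed to a moderate barrier. The isopropyl-flanked aryl groups seemed too far from the forming bond to matter. The forecaster expected a new carbon-nitrogen sigma bond and a strong gold-carbon sigma bond to bring a gain, but it reasoned that the charge stayed on an ammonium-like nitrogen with nothing around it in the gas phase, which capped the exothermicity. The saddle point seemed central to slightly early, with gold sliding onto C5.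

Now the calculation. OrbMol v2 approximates ωB97M-V/def2-TZVPD, and a small network taught at that level on similar steps corrected the electronic energies. The electronic energies hold no zero-point energy. The measure is gas-phase electronic energy, from the starting form. The path passes a saddle point 11.9 kcal/mol above the start. A single starting conformer stands behind the barrier. For the barrier the forecast was 14.0 kcal/mol, 2.1 kcal/mol too high. The step ends 11.3 kcal/mol below its start. The guess for the end minus the start, -6.0 kcal/mol, was 5.3 kcal/mol too high. I also note a return barrier of 23.2 kcal/mol.

Next I turn to the atoms around gold. At the outset Au1-C5 is 2.25 Å, at the top 2.09 Å, at the finish 2.04 Å. C5-C4 is 1.23 Å at the outset, 1.26 Å at the top and 1.34 Å at the finish. The angle Au1-C5-C4 is 73° at the outset, 100° at the top and 124° at the finish. The angle C2-Au1-C5 is 176° both at the top and at the finish. Last come the bonds in play. C4-N3 is 2.25 Å at the top and 1.51 Å at the finish. On C4-N3 at the transition state the forecaster offered 1.97 Å, which is 0.28 Å too short. Au1-C4 measures 2.62 Å at the top, against 2.23 Å at the outset and 3.00 Å at the finish. The forecast of 2.80 Å for Au1-C4 in the transition state proved 0.18 Å too long.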